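`COC(=O)O[C:4](=[CH2:8])[CH-:9][N+:5]#[C:1]C>>COC(=O)O[C:4]1=[CH:9][N:5]=[C:1](C)[CH2:8]1`

`C[C:1]#[N+:5][CH-:9][C:4](Oc1ccccc1)=[CH2:8]>>C[C:1]1=[N:5][CH:9]=[C:4](Oc2ccccc2)[CH2:8]1`

One class holds both reactions shown: taken from left to right as drawn, either one is a 1,5-electrocyclisation of a C-vinyl nitrile ylide.

The methoxycarbonyloxy member and the phenoxy member are built on the same five-atom chain, C8, C4, C9, N5, C1, with a methyl group on C1. On the left-hand side of each reaction this chain is open: C8 is a terminal methylene carbon double-bonded to C4, C9 carries one hydrogen and a formal negative charge, and N5 carries a formal positive charge and is triple-bonded to C1. On the right-hand side stands a neutral five-membered ring of C1, N5, C9, C4 and C8. The new bond is C1-C8, which closes that ring; no pair of atoms bonded on the left stands unbonded on the right. C1-N5, drawn triple on the left, is drawn double on the right; C4-C8 drops to a single bond; C9-C4 rises to a double bond. The one group changed is the substituent on C4: a methoxycarbonyloxy group in the methoxycarbonyloxy member, a phenoxy group in the phenoxy member. On both sides it is joined through its oxygen directly to C4, an atom whose bonds change, and C4 is the neighbour of C8, one end of the new bond.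

A reaction energy is, for both members, the difference between the reactant and the product, each at its lowest located minimum, left-hand side subtracted from right-hand side; the four reaction energies are electronic energies, computed for the gas phase; at neither level is a structure relaxed again: reactants and products stand as optimised at B3LYP-D3(BJ)/def2-SVP; a difference of 1.0 kcal/mol or less is too close to call; above that, the lower reaction energy is the more negative or less positive one.

The methoxycarbonyloxy member's reaction energy at B3LYP/def2-SVP amounts to -40.0 kcal/mol, the phenoxy member's to -38.0 kcal/mol, so that the methoxycarbonyloxy member lies 2.0 kcal/mol lower.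

At B3LYP-D3(BJ)/def2-SVP the reaction energy of the methoxycarbonyloxy member is -39.9 kcal/mol and that of the phenoxy member -38.9 kcal/mol; the two differ by 1.0 kcal/mol: too close to call.

Subtracting the methoxycarbonyloxy member's reaction energy from the phenoxy member's gives the energy of a formal exchange: the phenoxy member's reaction forwards, the methoxycarbonyloxy member's backwards.

The shifts from B3LYP/def2-SVP to B3LYP-D3(BJ)/def2-SVP are +0.1 kcal/mol (the methoxycarbonyloxy member) and -0.9 kcal/mol (the phenoxy member): the difference goes from +2.0 kcal/mol to +1.0 kcal/mol, a change of 1.0 kcal/mol.

In this class, where 112 pairs of 98 reactions are counted, one reaction energy shifts by 0.9 kcal/mol and a pair's difference by 0.5 kcal/mol (median sizes); in eight pairs out of ten the difference changes by 1.0 kcal/mol at most; a lower member can be named at B3LYP/def2-SVP in 85 pairs: at B3LYP-D3(BJ)/def2-SVP the same member is lower in 77, the other in none, and the call is too close in 8; this pair was itself counted.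

Given a further pair from this class, the difference at B3LYP-D3(BJ)/def2-SVP can be put equal to the one at B3LYP/def2-SVP, a rule that is off by 1.0 kcal/mol or less eight times out of ten; in 77 of the 85 ranked pairs the lower member stays the same; for a single reaction energy the median shift is 0.9 kcal/mol, above the difference's 0.5 kcal/mol yet under two times that; agreement between the two settings is counted; the accuracy of either level is a separate matter.

Carried over unchanged, this pair's difference would be off by 1.0 kcal/mol, within the 1.0 kcal/mol allowed; the methoxycarbonyloxy member lies lower at B3LYP/def2-SVP, while at B3LYP-D3(BJ)/def2-SVP no lower member can be named.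

How often such an estimate holds was counted on some computed cases of the class; for further cases it may hold less often.

B3LYP-D3(BJ)/def2-SVP puts the reaction energies too high: on the same geometries ωB97M-V/def2-TZVP gives -47.9 kcal/mol for the methoxycarbonyloxy member and -47.1 kcal/mol for the phenoxy member.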